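What sits at the reacting atoms, as drawn in `CC(C)(C)[C:3]1=[CH:2][CH2:4][CH:10]=[CH:5][CH2:8]1>>CC(C)(C)[c:3]1[cH:2][cH:4][cH:10][cH:5][cH:8]1.[H][H]`: the tert-butyl group on C3, right next to C8. As drawn, from left to right, this step is a loss of dihydrogen from a cyclohexa-1,4-diene to an arene. The reactant is a six-membered carbon ring carrying that one substituent. C4 and C8 are its two methylene carbons, with C2 and C3 linking them on one side and C10 and C5 on the other. C4 carries just hydrogens and ring carbons, and its neighbours C2 and C10 each bear one hydrogen, as does C5 next to C8. C2-C3 and C5-C10 are the two double bonds as drawn. H4 comes off C4 and H8 comes off C8: H4-C4 breaks, C8-H8 breaks, and H4-H8 forms, which gives dihydrogen as one product. The other product is tert-butylbenzene, with a new benzene ring in which C4-C2, C4-C10, C3-C8 and C8-C5 each gain double-bond character, and C4 and C8 each bear one hydrogen. Geometries from B3LYP-D3(BJ)/def2-SVP; on them electronic energies in the gas phase, barriers from the reactant at its lowest located minimum. Between B3LYP-D3(BJ)/def2-SVP and B3LYP-D3(BJ)/def2-TZVP this step's barrier moves by +0.3 kcal/mol: from 45.0 kcal/mol to 45.3 kcal/mol. Over 100 steps of the class, computed alike, that change has a median of +0.4 kcal/mol; its middle eight tenths run from +0.2 kcal/mol to +0.6 kcal/mol: this step lies inside that span. For a next step of this class computed alike, add the class's median to its barrier at B3LYP-D3(BJ)/def2-SVP and allow 0.2 kcal/mol either way for the barrier at B3LYP-D3(BJ)/def2-TZVP: eight of ten or more of the counted steps lay inside. With nothing added this step's barriers at B3LYP-D3(BJ)/def2-SVP and at B3LYP-D3(BJ)/def2-TZVP lie 0.3 kcal/mol apart; the sum with the median, 45.4 kcal/mol, is 0.1 kcal/mol off, within the allowance. The 100 steps counted include this step.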